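In `Fc1c(F)c(F)c(-c2ccc[n:8][c:1]2[N:2]=[N+:7]=[N-:5])c(F)c1F>>Fc1c(F)c(F)c(-c2ccc[n:8]3[n:5][n:7][n:2][c:1]23)c(F)c1F`, the azide group stands on C1, a carbon of the pyridine ring. On one side of C1 lies the ring nitrogen N8; on the other lies the ring carbon that carries the pentafluorophenyl group. That aryl group is drawn the same on both sides of the arrow, with its five fluorines in place, and no other molecule enters. The azide chain runs from C1 through N2 and N7 to N5, with a formal plus charge on N7 and a formal minus charge on N5. The product `Fc1c(F)c(F)c(-c2ccc[n:8]3[n:5][n:7][n:2][c:1]23)c(F)c1F` carries no formal charges. It has a five-membered ring of four nitrogens and one carbon, fused to the six-membered ring. Reactant and product hold the same atoms. N8-N5 is the one new bond that forms, and the end of the azide chain closes onto the ring nitrogen beside C1. No bond is marked as breaking.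

As drawn, from left to right, this step is an azide-tetrazole ring closure.

How high is the saddle point between these two structures, and is there one figure for it? Does the answer move when the kind of energy changes, and in which direction? Where does the product lie relative to the reactant?

Unless something else is named, an energy here is an electronic energy at ωB97M-V/def2-TZVP on geometries from B3LYP-D3(BJ)/def2-SVP in the gas phase, and a barrier is counted from the reactant at its lowest located minimum. For the bare electronic energy, the climb to the saddle point comes out as a 20.1 kcal/mol barrier in electronic energy above the reactant at its lowest located minimum at ωB97M-V/def2-TZVP//B3LYP-D3(BJ)/def2-SVP in the gas phase.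

The same saddle point can now be quoted in other kinds of energy, one at a time. With zero-point energy, the step has a 19.6 kcal/mol barrier in electronic energy with zero-point energy above the reactant at its lowest located minimum at ωB97M-V/def2-TZVP//B3LYP-D3(BJ)/def2-SVP in the gas phase. Going from electronic energy to electronic energy with zero-point energy at B3LYP-D3(BJ)/def2-SVP in the gas phase moves the barrier, counted from the reactant at its lowest located minimum, by 0.5 kcal/mol, which counts as about the same.

Enthalpy is the next kind, and the step has a 19.0 kcal/mol barrier in enthalpy above the reactant at its lowest located minimum at ωB97M-V/def2-TZVP//B3LYP-D3(BJ)/def2-SVP in the gas phase. Going from electronic energy to enthalpy at B3LYP-D3(BJ)/def2-SVP in the gas phase lowers the barrier, counted from the reactant at its lowest located minimum, by 1.1 kcal/mol.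

The free energy of activation is the free-energy difference between the transition state and the reactant, the quantity from which transition-state theory obtains a rate constant. With harmonic modes, the calculation arrives at a 20.5 kcal/mol barrier in free energy (harmonic, 1 atm) above the reactant at its lowest located minimum at ωB97M-V/def2-TZVP//B3LYP-D3(BJ)/def2-SVP in the gas phase. Going from electronic energy to free energy (harmonic, 1 atm) at B3LYP-D3(BJ)/def2-SVP in the gas phase moves the barrier, counted from the reactant at its lowest located minimum, by 0.4 kcal/mol, which counts as about the same.

What does the treatment of the low modes do? The computed value with that treatment is a 20.3 kcal/mol barrier in free energy (low modes after Grimme, 1 atm) above the reactant at its lowest located minimum at ωB97M-V/def2-TZVP//B3LYP-D3(BJ)/def2-SVP in the gas phase.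

The standard state is the remaining choice. For the harmonic treatment, the step then has a 20.5 kcal/mol barrier in free energy (harmonic, 1 M) above the reactant at its lowest located minimum at ωB97M-V/def2-TZVP//B3LYP-D3(BJ)/def2-SVP in the gas phase. For the low modes after Grimme, it has a 20.3 kcal/mol barrier in free energy (low modes after Grimme, 1 M) above the reactant at its lowest located minimum at ωB97M-V/def2-TZVP//B3LYP-D3(BJ)/def2-SVP in the gas phase.

Where does the step lead? The step has a 1.8 kcal/mol reaction energy in electronic energy between the minima at the two ends of the path at B3LYP-D3(BJ)/def2-SVP in the gas phase. The step also has a -3.7 kcal/mol reaction energy in electronic energy between the minima at the two ends of the path at ωB97M-V/def2-TZVP//B3LYP-D3(BJ)/def2-SVP in the gas phase.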